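`Cl/[CH:6]=[CH:7]\[CH:1]=[CH2:5].O=C[CH:8]=[CH2:9]`

Look at the ring of six reacting atoms at the saddle point: C5, C1, C7, C6, C8 and C9. You can trace it yourself from the two starting molecules. The diene `Cl/[CH:6]=[CH:7]\[CH:1]=[CH2:5]` brings C5, C1, C7 and C6, with the chlorine on C6. Its partner `O=C[CH:8]=[CH2:9]` brings C8 and C9, with the aldehyde group on C8. Which bonds are new? C5-C9 forms and C6-C8 forms. What happens to the bonds in between? C5-C1 drops to a single bond, C7-C6 drops to a single bond, and C9-C8 drops to a single bond, while C1-C7 rises to a double bond. The result is the cyclohexene `O=C[C@H:8]1[C@H:6](Cl)[CH:7]=[CH:1][CH2:5][CH2:9]1`, in which chlorine and aldehyde group sit on neighbouring carbons. The transition state located for this step is the endo one, with the diene s-cis.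

Now you need a convention before any energy is named: barriers are counted from the separated molecules; unless something else is named they are given in electronic energy, in the gas phase, at B3LYP-D3(BJ)/def2-SVP. The saddle point and the minima on both sides were optimised there, and every other level is a single point on those same structures. How high is the barrier at the geometry's own level? The optimised structures yield a 14.4 kcal/mol barrier in electronic energy above the separated molecules at B3LYP-D3(BJ)/def2-SVP in the gas phase.

What do the other levels say of this same saddle point? Take them one after another. You get a 24.8 kcal/mol barrier in electronic energy above the separated molecules at B3LYP/6-31G(d)//B3LYP-D3(BJ)/def2-SVP in the gas phase. Next stands a 12.4 kcal/mol barrier in electronic energy above the separated molecules at PBE0-D3(BJ)/def2-SVP//B3LYP-D3(BJ)/def2-SVP in the gas phase. With the other basis set there is a 16.1 kcal/mol barrier in electronic energy above the separated molecules at PBE0-D3(BJ)/def2-TZVP//B3LYP-D3(BJ)/def2-SVP in the gas phase.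

How do these three numbers stand against the geometry's own level? Keep the same order. To begin, set against B3LYP-D3(BJ)/def2-SVP, B3LYP/6-31G(d)//B3LYP-D3(BJ)/def2-SVP raises the barrier, counted from the separated molecules, by 10.4 kcal/mol, both in electronic energy in the gas phase. Then, set against B3LYP-D3(BJ)/def2-SVP, PBE0-D3(BJ)/def2-SVP//B3LYP-D3(BJ)/def2-SVP lowers the barrier, counted from the separated molecules, by 2.0 kcal/mol, both in electronic energy in the gas phase. And to close, set against B3LYP-D3(BJ)/def2-SVP, PBE0-D3(BJ)/def2-TZVP//B3LYP-D3(BJ)/def2-SVP raises the barrier, counted from the separated molecules, by 1.7 kcal/mol, both in electronic energy in the gas phase.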